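Start with the bonds, and take nothing on trust. In `COC(OC)[C:1]#[N+:9][CH-:8]/[CH:4]=[CH:2]/C>>COC(OC)[C:1]1=[N:9][CH:8]=[CH:4][C@H:2]1C`, C1-C2 must form, and no pair of bonded atoms comes apart. C4-C2 drops to a single bond, and C1-N9 drops from a triple to a double bond. C8-C4 rises to a double bond.

Check the labels against the drawing. On the left, C1 carries the dimethoxymethyl group and is triply bonded to N9; N9 bears a formal positive charge, C8 a formal negative charge, and C2 the methyl group. C8 is joined to N9 and to C4, and C4 is doubly bonded to C2. C1 and C2 are the two ends of an open chain, with N9, C8 and C4 between them. On the right the formal charges are gone, C1, N9, C8, C4 and C2 make up a five-membered ring, and C2 is drawn as a stereocentre. C8, C4 and C2 each carry one hydrogen on both sides. Count the atoms too: none is gained or lost between the two sides.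

The drawing names the bonds and stops there: how high the path climbs and where along it the saddle point stands are open questions, and a drawing answers neither. The step drawn here, read from left to right, is a 1,5-electrocyclisation of a C-vinyl nitrile ylide. The path has a single stage.

Any number needs its terms stated. By bond order is meant the Wiberg bond order in the IAO basis, by charge the IAO charge. Energies are given in electronic energy at B3LYP-D3(BJ)/def2-SVP in the gas phase and a barrier is counted from the minimum at the reactant end of the path, unless something else is named.

Now hold C1-C2 to account: how long is it on the climb, and what bond order does it carry? At 26% of the stretch of the path in which the bonds change, the electronic energy at B3LYP-D3(BJ)/def2-SVP in the gas phase is 10.8 kcal/mol above the minimum at the reactant end of the path, with C1-C2 at 2.57 Å (bond order 0.21).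

How high does the path go? The calculation finds a barrier that comes to 11.5 kcal/mol in electronic energy above the minimum at the reactant end of the path at B3LYP-D3(BJ)/def2-SVP in the gas phase. Beside it stands a barrier that comes to 8.7 kcal/mol in electronic energy above the minimum at the reactant end of the path at ωB97M-V/def2-TZVP//B3LYP-D3(BJ)/def2-SVP in the gas phase.

Where does the transition state lie? 38% of the stretch of the path in which the bonds change lies before the transition state. How far has the bond change itself come at the transition state? Judged by how far the bond change has come at the transition state, 24% (under 40% early, over 60% late), the transition state is early; the per cent of the stretch says where it lies on the way, which is another measure.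

And C1-C2: at what point of the stretch is that bond half changed? C1-C2 is half changed at 57% of the stretch of the path in which the bonds change.

Does C1-C2 count as a bond yet? At 97% of the stretch of the path in which the bonds change, the electronic energy at B3LYP-D3(BJ)/def2-SVP in the gas phase is 18.5 kcal/mol below the minimum at the reactant end of the path, with C1-C2 at 1.66 Å (bond order 0.93). At 97% of that stretch the path is not yet at its end: the energy there lies 22.3 kcal/mol above the minimum at the product end of the path. The step as a whole has a reaction energy of -40.8 kcal/mol in electronic energy between the minima at the two ends of the path at B3LYP-D3(BJ)/def2-SVP in the gas phase. B3LYP-D3(BJ)/def2-SVP puts this step's reaction energy too high: on the same geometries ωB97M-V/def2-TZVP gives -49.8 kcal/mol.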